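In the step `C[N+:6](=[CH2:9])[N-:1]C(=O)c1ccccc1.FC(F)(F)[C:8]#[CH:2]>>C[N:6]1[CH2:9][CH:2]=[C:8](C(F)(F)F)[N:1]1C(=O)c1ccccc1`, which bonds change, and how high is the barrier of the step?

C9-C2 and N1-C8 have to be made, C9-N6 drops to a single bond, and C2-C8 drops to a double bond. As drawn, from left to right, this step is a 1,3-dipolar cycloaddition of an azomethine imine to an alkyne.

The azomethine imine is `C[N+:6](=[CH2:9])[N-:1]C(=O)c1ccccc1`. Its reacting chain runs C9, N6, N1. C9 is a methylene carbon, doubly bonded to N6 and bearing two hydrogens. N6 carries the positive formal charge and a methyl group, and it is singly bonded to N1. N1 carries the negative formal charge and a benzoyl group, with the carbonyl carbon attached directly to it. The alkyne is `FC(F)(F)[C:8]#[CH:2]`. Its triple bond joins C2 and C8: C2 is the terminal carbon and bears one hydrogen, and C8 bears the trifluoromethyl group. The drawing pairs the ends of the two molecules in one sense: the methylene end C9 meets the hydrogen-bearing C2, and N1 meets C8, the carbon with the trifluoromethyl group. In the product, `C[N:6]1[CH2:9][CH:2]=[C:8](C(F)(F)F)[N:1]1C(=O)c1ccccc1`, the formal charges are gone and a five-membered ring is new: C9 now bears C2 and N6 by single bonds, C2 holds its hydrogen on a double bond to C8, and C8 bears N1 beside the trifluoromethyl group.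

Measured from the separated molecules, the two barriers share one level, B3LYP-D3(BJ)/def2-SVP, which also gave geometries and harmonic frequencies; each gas counts as ideal, 1 atm, 298.15 K; in this class two molecules meet at the saddle point. Three terms lead from the electronic barrier to the free energy of activation: zero-point energy, thermal enthalpy, and minus the temperature times the entropy, each as a change. This step has an electronic barrier of 3.3 kcal/mol; in free energy it stands at 16.3 kcal/mol: a correction of +13.0 kcal/mol. Taken alone the entropy term amounts to +12.6 kcal/mol; joining two freely moving molecules into one unit at the saddle point trades translation and rotation for vibration. In the 65 steps counted for this class the median correction is +13.2 kcal/mol, four in five from +11.8 kcal/mol to +15.0 kcal/mol; this step's correction lies inside that range. On a further step of the class add 13.2 kcal/mol to the electronic barrier and keep a margin of 1.8 kcal/mol: that held in at least four of five counted steps. Here: 16.5 kcal/mol by the sum, 16.3 kcal/mol by the calculation: 0.2 kcal/mol apart, inside the margin.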